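`[H]/N=[C-:8]/[CH:9]=[CH:6]\[N+:5](=[CH2:3])[CH3:2]>>[H]/N=[C:8](/[CH:9]=[CH:6]\[N:5]=[CH2:3])[CH3:2]`

Drawn out, this is an open chain. One end is an imine nitrogen with its hydrogen, double-bonded to a carbon that bears a negative formal charge. A cis carbon-carbon double bond links that carbon to a positively charged nitrogen, which holds a methyl group and a double-bonded methylene. The methyl group changes place: C2-N5 breaks and C2-C8 forms. Which has come furthest at the transition state, the bond from the methyl carbon to the charged nitrogen or the bond from the methyl carbon to the anionic carbon?

The reacting chain is `[H]/N=[C-:8]/[CH:9]=[CH:6]\[N+:5](=[CH2:3])[CH3:2]` and what comes out of it is `[H]/N=[C:8](/[CH:9]=[CH:6]\[N:5]=[CH2:3])[CH3:2]`.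

The Wiberg bond orders (IAO basis, at B3LYP-D3(BJ)/def2-SVP) of the bonds that change, each at the reactant end of the path, at the transition state and at the product end: C2-C8 0.00, 0.27, 1.02; C2-N5 0.97, 0.40, 0.01; C8-C9 1.66, 1.44, 1.07; C3-N5 1.37, 1.67, 1.87; C6-C9 1.18, 1.34, 1.76.

For the methyl group in transit, the calculation finds that of the bonds that form or break, C2-N5, which breaks, has come furthest at the transition state, 60% of its change in bond order, and C2-C8, which forms, least, 26%.

Over the bonds that form or break (C2-C8 and C2-N5), and not over those that only change their order, the synchronicity at the transition state comes to 0.61; at 1 all of them would have gone through the same share of their change in bond order.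

Atom by atom, the IAO charge, at B3LYP-D3(BJ)/def2-SVP, in e at the reactant end of the path, the transition state, the product end: C8 0.14, 0.19, 0.18; C2 -0.28, -0.46, -0.41; N5 0.05, -0.06, -0.24; C6 -0.18, -0.05, -0.03; C9 -0.27, -0.25, -0.14; C3 -0.37, -0.22, -0.10.

C2 is the carbon of the migrating methyl group, with three hydrogens of its own, and on the way to the transition state C2 has become more negative by 0.18 e: the largest such shift among the labelled atoms.

C3 is the terminal methylene carbon, double-bonded to the nitrogen that the methyl group leaves, and among the labelled atoms C3 has become more positive by 0.15 e on the way to the transition state, more than any other.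

Reactant end of the path, transition state, product end: in that order, the sum of the Wiberg orders of the changing bonds that end at one atom: C2 (C2-C8 and C2-N5): 0.97, 0.67, 1.03, the transition state's the lowest of the three.

For this transfer of the methyl group from nitrogen to carbon the computed path has a barrier of 41.8 kcal/mol in electronic energy above the minimum at the reactant end of the path at ωB97M-V/def2-TZVP//B3LYP-D3(BJ)/def2-SVP in the gas phase.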